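`N#C/[CH:9]=[CH:5]/[CH:4]=[CH2:2].C1CC1[CH:6]=[O:3]`

Two bonds have to be made in this step: C2-C6 forms between the methylene end of the diene and the aldehyde carbon, and C9-O3 forms between the carbon that bears the cyano group and the aldehyde oxygen. No bond is broken outright. Within the diene `N#C/[CH:9]=[CH:5]/[CH:4]=[CH2:2]`, C2-C4 drops to a single bond, C5-C9 drops to a single bond, and C4-C5 rises to a double bond. In the aldehyde `C1CC1[CH:6]=[O:3]`, whose carbon C6 carries a cyclopropyl group, C6-O3 drops to a single bond. The product `N#C[C@@H:9]1[CH:5]=[CH:4][CH2:2][C@H:6](C2CC2)[O:3]1` is a six-membered ring that holds one oxygen atom and one double bond, with the cyano group and the cyclopropyl group on the two carbons next to that oxygen.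

At the saddle point the reacting atoms C2, C4, C5, C9, O3 and C6 form a ring of six atoms, and the approach located is the endo one. The saddle point and the minima on both sides of it were optimised at B3LYP-D3(BJ)/def2-SVP in the gas phase; each of the other levels discussed below is a single point on those same structures.

What remains open is a matter of numbers. How high is the barrier at the level of the geometries, and what does each of the other levels make of the same saddle point? By how much does each of them differ from the geometry's own level, and in which direction?

A word on conventions is needed before any energy is quoted: what follows is electronic energy at B3LYP-D3(BJ)/def2-SVP in the gas phase wherever nothing else is named, with each barrier counted from the separated molecules. With that settled, the barrier in electronic energy above the separated molecules in the gas phase, always with the saddle point and the minima on both sides as optimised at B3LYP-D3(BJ)/def2-SVP, comes to 27.0 kcal/mol at B3LYP-D3(BJ)/def2-SVP, 31.1 kcal/mol at ωB97M-V/def2-TZVP and 29.3 kcal/mol at ωB97X-D/def2-SVP.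

The reaction energies deserve separate mention. The optimisation level yields a -16.4 kcal/mol reaction energy in electronic energy between the separate, relaxed molecules of the two sides at B3LYP-D3(BJ)/def2-SVP in the gas phase. The first of the single points returns a -19.6 kcal/mol reaction energy in electronic energy between the separate, relaxed molecules of the two sides at ωB97M-V/def2-TZVP//B3LYP-D3(BJ)/def2-SVP in the gas phase. The remaining one has a -23.5 kcal/mol reaction energy in electronic energy between the separate, relaxed molecules of the two sides at ωB97X-D/def2-SVP//B3LYP-D3(BJ)/def2-SVP in the gas phase.

The differences in the barrier can now be stated for this one saddle point, in the same order of levels. Set against B3LYP-D3(BJ)/def2-SVP, ωB97M-V/def2-TZVP//B3LYP-D3(BJ)/def2-SVP raises the barrier, counted from the separated molecules, by 4.0 kcal/mol, both in electronic energy in the gas phase. Set against B3LYP-D3(BJ)/def2-SVP, ωB97X-D/def2-SVP//B3LYP-D3(BJ)/def2-SVP raises the barrier, counted from the separated molecules, by 2.3 kcal/mol, both in electronic energy in the gas phase.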